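Which groups sit on the reacting atoms of `N#CC[C:1]#[CH:3].C[BH:8]C>>C[B:8](C)/[CH:3]=[CH:1]/CC#N`? C3 carries one hydrogen, and C1 carries a methylene group that bears a cyano group. B8 carries two methyl groups and H8.

As drawn, from left to right, this step is a hydroboration of an alkyne by a free monomeric borane, boron and hydrogen adding to one side over four centres.

What stands on each side? On the left are a nitrile with a terminal alkyne, whose two alkyne carbons are C1 and C3, and dimethylborane. On the right is one molecule, an alkenylborane.

Which bonds are new, and which are gone? C3-B8 and C1-H8 are new on the product side, and B8-H8 is gone: H8 passes from B8 to C1. C3-C1 is a triple bond on the left and a double bond on the right.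

What does the product carry at these atoms? C1 carries the former H8 and the methylene group, and B8 has three carbon neighbours, C3 and the two methyl carbons. As drawn, B8 and the methylene group lie on opposite sides of C3-C1.

A reaction energy is the difference between the separate, relaxed molecules of the two sides; both levels are run on one set of geometries, from B3LYP-D3(BJ)/def2-SVP; electronic energies in the gas phase are used throughout.

From M06-2X/def2-TZVP to ωB97M-V/def2-TZVP this step's reaction energy goes from -52.7 kcal/mol to -54.4 kcal/mol, a shift of -1.7 kcal/mol.

Among the 104 steps counted for this class, the shift has its median at -1.9 kcal/mol; -2.3 kcal/mol to -1.4 kcal/mol holds eight of ten; this step, one of those counted, lies inside that span.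

As to a further step of the class, take 1.9 kcal/mol off the value at M06-2X/def2-TZVP, and the result estimates its reaction energy at ωB97M-V/def2-TZVP; the margin is 0.5 kcal/mol (how far the span above reaches from its median); such a margin covers the move from one level to the other and says nothing of the error left at the second.

Worked on this step, -52.7 kcal/mol less 1.9 kcal/mol makes -54.6 kcal/mol; at ωB97M-V/def2-TZVP the calculation gives -54.4 kcal/mol, a gap of 0.2 kcal/mol, inside the margin.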